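`C=C(N(C)C)[C:7](N)=[O:4].[H][H]`

Notes to self on dihydrogen adding across an amide carbonyl. The carbonyl carbon C7 carries the amide nitrogen, its oxygen O4 and a neighbouring alkene carbon, and that alkene carbon in turn bears a dimethylamino group and a methylene end: `C=C(N(C)C)[C:7](N)=[O:4].[H][H]>>C=C(N(C)C)[CH:7](N)[OH:4]`. The steps of its class are taken from two public data sets and computed anew: those in which the same pattern of bonds between the same elements forms, breaks and changes in order.

The organic partner is a primary amide, uncharged as drawn: its nitrogen has two hydrogens and no carbon besides C7. The other partner is dihydrogen, two atoms named Ha and Hb, held by the one bond Hb-Ha. Both reacting centres of the amide sit in the carbonyl group, C7 and O4, joined by a double bond as drawn. The alkene and the dimethylamino nitrogen carry no labels, and their bonds read the same on both sides of the arrow.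

Four bonds are involved. Hb-Ha breaks. C7-Ha forms, which puts Ha on the carbonyl carbon. O4-Hb forms, which puts Hb on the oxygen. C7-O4 drops to a single bond. The two hydrogen atoms of one molecule thus end up on neighbouring atoms, in the same step. What is new in the product: C7 now bears Ha, a hydroxy group, the amide's former nitrogen and the alkene carbon, all by single bonds, and O4 is a hydroxy oxygen. In the calculation, the reacting atoms C7, O4, Hb and Ha form a ring of four atoms at the saddle point.

The geometries come from B3LYP-D3(BJ)/def2-SVP; the barriers, electronic energies in the gas phase, count from the separated molecules. 69.5 kcal/mol at B3LYP/def2-SVP, 67.2 kcal/mol at B3LYP-D3(BJ)/def2-SVP: this step's barrier moves by -2.3 kcal/mol between the two. In its class, 44 steps computed alike, the same change comes to -2.2 kcal/mol in the median and to between -2.7 kcal/mol and -1.7 kcal/mol in eight of ten: this step lies inside that span. Add the class's median to a barrier at B3LYP/def2-SVP: in eight of ten or more of these steps the sum lay within 0.5 kcal/mol of the barrier at B3LYP-D3(BJ)/def2-SVP; on a next step of the class allow for as much. For this step too the sum came within the allowance: 67.3 kcal/mol, 0.1 kcal/mol from its barrier at B3LYP-D3(BJ)/def2-SVP; with nothing added the two barriers lie 2.3 kcal/mol apart; this step is itself among the 44 steps counted.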